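On seeing `S1CC(=O)N(Cc2cccc3c2cccc3)/C1=N/N=C(/CC[CH:2]=[CH2:4])C.c1c(ccc([C:8]#[N+:1][O-:9])c1)F>>c1cc(F)ccc1[C:8]1=[N:1][O:9][C@@H:2]([CH2:4]1)CC/C(=N/N=C1/N(C(CS1)=O)Cc1c2ccccc2ccc1)C`, the forecaster reasoned that the azine and thiazolidinone portions would act only as a remote alkyl tail on C2. I start from that first thought and go on with the drawing.

This is a cycloaddition of a nitrile oxide to a terminal alkene.

I read the structures myself. The substrate ends in an alkene made of C2 and C4, and C4 is the methylene end. The fluorophenyl nitrile oxide has C8 on the aromatic ring, then N1, then O9. In the product C4-C8 is a new bond. C2-O9 is a new bond too. The product holds a new five-membered ring. That much I commit to.

The forecaster had the drawings, the bonds that change, the method and the questions, but no number. I take its lengths now. It reasoned that the less hindered alkene terminus should have the larger orbital coefficient. The forecaster expected C4-C8 to be the shorter forming bond at the transition state. It also expected C2-O9 to be the longer one. The forecaster thought the alkyl substituent on C2 would stretch that bond. It thought the interaction at oxygen would be more diffuse, and that this would stretch it too.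

I take its barrier next. The forecaster reasoned that the cost would come mostly from bending the linear dipole and distorting the alkene. Conjugation with the fluorophenyl ring should be partly given up on bending. The alkyl group on the alkene should raise its donor orbital and help a little. The forecaster argued that a large, polarizable substrate would gain dispersion between the fragments. It pictured the naphthyl ring touching the aryl ring as one possible contact. The forecaster concluded that this dispersion should bring the barrier down.

Now the calculation.

Structures and energies stem from OrbMol v2, which is a neural network potential. The potential was built to copy ωB97M-V with def2-TZVPD. A small network trained on like steps at the potential's target DFT level corrected both geometries and energies.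

I fix the ground rules before any energy comes: gas-phase electronic energy is meant, counted from the separate molecules.

I look at the saddle point, carbon-carbon side. The structure there shows C4-C8 at 2.20 Å at the saddle point. The forecast of 2.23 Å for C4-C8 came out 0.03 Å too long. I write down C4-C8 measuring 1.50 Å at the path's product end.

On to the oxygen side. Here I read C2-O9 measuring 2.36 Å in the transition structure. The guess of 2.40 Å for C2-O9 ended up 0.04 Å too long. Next to it I note a C2-O9 length of 1.45 Å at the end of the path.

How far have the bonds changed? I need one definition: bond orders (Wiberg) and charges are from GFN2-xTB. The two forming bonds stand at a bond order of 0.24 for C4-C8 at the saddle and a bond order of 0.15 for C2-O9. In the alkene part I read a bond order of 1.72 for C4-C2. The nitrile oxide part gives a bond order of 2.06 for C8-N1 and a bond order of 1.38 for N1-O9.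

What about charge? The substrate has given up electron density at the saddle point, and the fluorophenyl nitrile oxide has taken up electron density at the transition state.

Now the energies. For the whole step I have a -56.1 kcal/mol reaction energy, between the separate, relaxed molecules of the two sides.

One height remains. The climb comes out as a 10.0 kcal/mol barrier. The blind guess of 10.0 kcal/mol for the barrier was right to the printed digit. One starting conformer lies behind the barrier.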